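The ring of atoms in which the bonds change has five members at the saddle point of the step `CC(C)(C)[CH:7]=[N+:6]=[N-:8].C[C:2]#[CH:9]>>CC(C)(C)[C@H:7]1[N:6]=[N:8][CH:9]=[C:2]1C`: C7, N6, N8, C9 and C2. The step drawn here, read from left to right, is a 1,3-dipolar cycloaddition of a diazo compound to an alkyne. In the first reactant, `CC(C)(C)[CH:7]=[N+:6]=[N-:8]`, C7 carries a hydrogen and the tert-butyl group and is joined to the central nitrogen N6, which bears a formal positive charge, while the terminal nitrogen N8 bears a formal negative charge. In the second, `[CH:9]#[C:2]C`, C2 carries the methyl group and C9 carries the hydrogen. Two bonds form, C7-C2 and N8-C9. C7-N6 drops to a single bond, and C2-C9, drawn triple in the reactant, is drawn double in the product `CC1=CN=N[C@@H]1C(C)(C)C`, where neither nitrogen bears a formal charge.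

The saddle point and the minima on both sides were optimised at B3LYP-D3(BJ)/def2-SVP; every other level here is a single point on those structures. Two questions are open. How high is the climb to the saddle point, and how much energy separates the two sides of the step? A third question concerns how far each answer differs from one level to the next.

As the starting convention, energies are given in electronic energy at B3LYP-D3(BJ)/def2-SVP in the gas phase and a barrier is counted from the separated molecules, unless something else is named. For the climb, the calculation arrives at a barrier that comes to 14.2 kcal/mol in electronic energy above the separated molecules at B3LYP-D3(BJ)/def2-SVP in the gas phase. The two sides of the step stand apart by a reaction energy of -55.0 kcal/mol in electronic energy between the separate, relaxed molecules of the two sides at B3LYP-D3(BJ)/def2-SVP in the gas phase.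

Three other levels remain. Two of them differ from the geometry's own level in the basis set alone, and the third differs in both functional and basis set.

What do the numbers become at B3LYP-D3(BJ)/6-31G(d)? This single point yields a barrier that comes to 12.5 kcal/mol in electronic energy above the separated molecules at B3LYP-D3(BJ)/6-31G(d)//B3LYP-D3(BJ)/def2-SVP in the gas phase. For the two sides it yields a reaction energy of -58.8 kcal/mol in electronic energy between the separate, relaxed molecules of the two sides at B3LYP-D3(BJ)/6-31G(d)//B3LYP-D3(BJ)/def2-SVP in the gas phase. With B3LYP-D3(BJ)/def2-SVP as the reference, B3LYP-D3(BJ)/6-31G(d)//B3LYP-D3(BJ)/def2-SVP gives a barrier, counted from the separated molecules, that is 1.7 kcal/mol lower, in electronic energy in the gas phase.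

The next basis set belongs to B3LYP-D3(BJ)/def2-TZVP. Here the saddle point lies at a barrier that comes to 16.7 kcal/mol in electronic energy above the separated molecules at B3LYP-D3(BJ)/def2-TZVP//B3LYP-D3(BJ)/def2-SVP in the gas phase. The two sides are linked by a reaction energy of -49.2 kcal/mol in electronic energy between the separate, relaxed molecules of the two sides at B3LYP-D3(BJ)/def2-TZVP//B3LYP-D3(BJ)/def2-SVP in the gas phase. With B3LYP-D3(BJ)/def2-SVP as the reference, B3LYP-D3(BJ)/def2-TZVP//B3LYP-D3(BJ)/def2-SVP gives a barrier, counted from the separated molecules, that is 2.5 kcal/mol higher, in electronic energy in the gas phase.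

Where does the step stand once the functional is also replaced, at PBE0-D3(BJ)/def2-TZVP? The calculation now has a barrier that comes to 15.6 kcal/mol in electronic energy above the separated molecules at PBE0-D3(BJ)/def2-TZVP//B3LYP-D3(BJ)/def2-SVP in the gas phase. Between the two sides lies a reaction energy of -59.6 kcal/mol in electronic energy between the separate, relaxed molecules of the two sides at PBE0-D3(BJ)/def2-TZVP//B3LYP-D3(BJ)/def2-SVP in the gas phase. With B3LYP-D3(BJ)/def2-SVP as the reference, PBE0-D3(BJ)/def2-TZVP//B3LYP-D3(BJ)/def2-SVP gives a barrier, counted from the separated molecules, that is 1.4 kcal/mol higher, in electronic energy in the gas phase.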